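Both paths start from one and the same bicyclic structure, `C[Si](C)(C)[C:5]1=[C:1](C#N)[C@H:7]2O[C@@H:3]1[CH:8]=[CH:9]2`, and they differ in the bridge that leaves it. Its two bridgehead carbons, C7 and C3, are tied together by three bridges: the oxygen atom, the two-carbon unit C1-C5 and the two-carbon unit C8-C9. C7 is bonded to C1, C9 and the oxygen atom; C3 is bonded to C5, C8 and the oxygen atom. C1 bears the cyano group and C5 the trimethylsilyl group, while C8 and C9 each bear one hydrogen atom. The oxygen bridge stays in place on both paths, and each path breaks two carbon-carbon bonds at the bridgeheads.

One path is drawn as `C[Si](C)(C)[C:5]1=[C:1](C#N)[C@H:7]2O[C@@H:3]1[CH:8]=[CH:9]2>>C[Si](C)(C)[C:5]#[C:1]C#N.o1[cH:7][cH:9][cH:8][cH:3]1`. Here C7-C1 and C3-C5 break, the substituted unit leaves as `C[Si](C)(C)C#CC#N`, and the remainder stays as `[cH:8]1[cH:9][cH:7]o[cH:3]1`. In that ring C7-C9 and C8-C3 rise to double bonds, and C9-C8 drops to a single bond; in the departing unit C1-C5 rises to a triple bond. The other path is drawn as `C[Si](C)(C)[C:5]1=[C:1](C#N)[C@H:7]2O[C@@H:3]1[CH:8]=[CH:9]2>>C[Si](C)(C)[c:5]1[c:1](C#N)[cH:7]o[cH:3]1.[CH:9]#[CH:8]`. Now C7-C9 and C3-C8 break, the bare unit leaves as `C#C`, and the remainder stays as `C[Si](C)(C)[c:5]1[cH:3]o[cH:7][c:1]1C#N`, with the silyl and cyano groups on its ring. In that ring C7-C1 and C5-C3 rise to double bonds, and C1-C5 drops to a single bond; in the departing unit C8-C9 rises to a triple bond. The bridge that leaves on one path is thus the bridge that stays on the other.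

Two questions are open. How far have the breaking bonds come at each transition state? And how high is each barrier, counted from the shared starting structure?

By bond order is meant the Wiberg bond order in the IAO basis, by charge the IAO charge, at B3LYP-D3(BJ)/def2-SVP. Take the two bonds to the substituted unit. C7-C1 stands at 61% of its change in bond order at the transition state of the loss of more substituted bridge path, and C3-C5 stands at 51% of its change in bond order. The two bonds to the bare unit come next. C7-C9 stands at 57% of its change in bond order at the transition state of the loss of less substituted bridge path, and C3-C8 stands at 62% of its change in bond order. Along the reaction coordinate, the transition state is central in both paths.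

With both transition states described, the heights come next. The level here is ωB97M-V/def2-TZVP//B3LYP-D3(BJ)/def2-SVP in the gas phase and the kind of energy electronic energy, save where another is named; a barrier is measured from the reactant at its lowest located minimum. Placing the two saddle points on one scale, the calculation finds that from the loss of more substituted bridge path to the loss of less substituted bridge path the barrier in electronic energy above the reactant at its lowest located minimum at ωB97M-V/def2-TZVP//B3LYP-D3(BJ)/def2-SVP in the gas phase goes up by 8.8 kcal/mol, from 32.9 kcal/mol to 41.7 kcal/mol. On these numbers, the loss of more substituted bridge path is favoured over the loss of less substituted bridge path, of the paths computed.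

What sets the two transition states apart? At the bridgeheads, the two paths are about the same in the charge on C7 and the charge on C3, all at the transition state. The atoms of the departing unit are the next place to look. What charge do they carry at each saddle point? One transition state has C5 with a charge of -0.29 e at the transition state of the loss of more substituted bridge path and C1 with a charge of -0.10 e. The other has C8 with a charge of -0.21 e at the transition state of the loss of less substituted bridge path and C9 with a charge of -0.21 e.

The two pairs of products are different molecules, and the energy of each pair can be set against the common start. For the separated products, the reaction energy in electronic energy between the separate, relaxed molecules of the two sides at ωB97M-V/def2-TZVP//B3LYP-D3(BJ)/def2-SVP in the gas phase on the loss of less substituted bridge path, 16.0 kcal/mol, is higher than that on the loss of more substituted bridge path, 10.8 kcal/mol. How do the barriers look at the level of the geometries? There, the barrier in electronic energy above the reactant at its lowest located minimum at B3LYP-D3(BJ)/def2-SVP in the gas phase on the loss of more substituted bridge path, 26.6 kcal/mol, is lower than that on the loss of less substituted bridge path, 37.2 kcal/mol.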